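Let me read the drawing before anything else. The reaction is `CO[c:1]1[cH:2][cH:5]o[cH:8]1.FC(F)[CH:7]=[O:6]>>CO[C:1]1=[CH:2][C@H:5]2O[C@@H:8]1[C@@H:7](C(F)F)[O:6]2`. On the left stands `CO[c:1]1[cH:2][cH:5]o[cH:8]1`, a five-membered ring with a methoxy group on C1. C1 is bonded to C2 and C8, C8 to the ring oxygen, and the ring oxygen to C5. The aldehyde is `FC(F)[CH:7]=[O:6]`, and its C7 carries the difluoromethyl group. The second member swaps that aldehyde for `CC(=O)OC[CH:7]=[O:6]`, where C7 carries the acetoxymethyl group. Nothing else differs. Two bonds must form: C8-C7 and C5-O6. In the drawn product C1-C2 rises to a double bond, and C1-C8, C2-C5 and C7-O6 drop to single bonds. The varied group sits directly on C7, an atom that gains a bond.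

Now the forecast from the structures alone. The forecaster reasoned that the barrier would hang mainly on how electron-poor the carbonyl would be. It thought the ester oxygen of the acetoxymethyl group would pull only mildly from one carbon away. It thought the two fluorines of the difluoromethyl group would pull much harder on C7. The forecaster expected the difluoromethyl member to have the lower barrier, and it guessed a figure for the gap.

Energies now: unless the sentence names something else, read every energy as electronic energy at ωB97M-V/def2-TZVP on geometries from B3LYP-D3(BJ)/def2-SVP in the gas phase and every barrier as measured from the separated molecules. The blind forecast that the difluoromethyl member would have the lower barrier holds: the barrier in electronic energy above the separated molecules at ωB97M-V/def2-TZVP//B3LYP-D3(BJ)/def2-SVP in the gas phase for the acetoxymethyl member, 18.7 kcal/mol, is higher than that for the difluoromethyl member, 11.3 kcal/mol. As for the size of the gap, the blind forecast of 3.0 kcal/mol for the gap by which the difluoromethyl member would lie below the other, both barriers taken in electronic energy above the separated molecules at ωB97M-V/def2-TZVP//B3LYP-D3(BJ)/def2-SVP in the gas phase, came out 4.4 kcal/mol too small. Going from one member to the other, the barrier in electronic energy above the separated molecules at ωB97M-V/def2-TZVP//B3LYP-D3(BJ)/def2-SVP in the gas phase of the acetoxymethyl member lies 7.4 kcal/mol above that of the difluoromethyl member.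

Next I look inside each transition state. The charges are IAO charges and the bond orders are of Wiberg's kind, in the IAO basis, at B3LYP-D3(BJ)/def2-SVP. The group sits on C7. I take the new bond at that atom, C8-C7, and set C5-O6 beside it. I start with the difluoromethyl member: at the transition state of the difluoromethyl member, C5-O6 is less advanced than C8-C7. The acetoxymethyl member comes next: at the transition state of the acetoxymethyl member, C8-C7 is further along than C5-O6. Now I put the two members side by side. The two members are about the same in the share of its change in bond order that C8-C7 has made, the share of its change in bond order that C5-O6 has made, the charge on C8, the charge on C5 and the charge on O6, all at the transition state. One atom remains, C7, the carrier of the varied group: the charge on C7 at the transition state of the acetoxymethyl member, 0.13 e, is more positive than that at the transition state of the difluoromethyl member, 0.10 e.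

Where on the path do these saddle points stand? The transition state is central in both members. Where does the step end? The reaction energy in electronic energy between the separate, relaxed molecules of the two sides at ωB97M-V/def2-TZVP//B3LYP-D3(BJ)/def2-SVP in the gas phase for the acetoxymethyl member, -7.1 kcal/mol, is higher than that for the difluoromethyl member, -9.5 kcal/mol. One look remains, at the barriers on the geometry's own level: the barrier in electronic energy above the separated molecules at B3LYP-D3(BJ)/def2-SVP in the gas phase for the acetoxymethyl member, 15.6 kcal/mol, is higher than that for the difluoromethyl member, 8.0 kcal/mol.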